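`O=[CH:9][C@:3]1([CH3:6])CO1`

Two bonds have to break and one has to form. C6-H6 breaks and C3-C9 breaks; C9-H6 forms. The reactant `C[C@@]1(C=O)CO1`, with labels `O=[CH:9][C@:3]1([CH3:6])CO1`, carries on the ring carbon C3 both a methyl group, whose carbon is C6, and an aldehyde group, whose carbon is C9.

What do the fragments become? H6 passes from the methyl carbon to the aldehyde carbon, and C9 then leaves with its oxygen as `C=O`. The three-membered ring of carbon and oxygen stays as drawn. C6-C3 rises to a double bond, and what remains is `C=C1CO1`.

Which atoms take part at the saddle point? C3, C6, H6 and C9 are the reacting atoms, and at the transition state they form a ring of four atoms.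

Where do the structures come from? The saddle point and the minima on both sides of it were optimised at B3LYP-D3(BJ)/def2-SVP in the gas phase. Every other level named below is an energy evaluation on those structures.

How is an energy to be read in what comes next? Throughout, energies are given in electronic energy at B3LYP-D3(BJ)/def2-SVP in the gas phase, unless something else is named, and a barrier is counted from the minimum at the reactant end of the path.

How high is the climb at the level that found the structures? The calculation gives a barrier of 92.0 kcal/mol in electronic energy above the minimum at the reactant end of the path at B3LYP-D3(BJ)/def2-SVP in the gas phase.

What is the value when the dispersion term is left out? For this saddle point the single points yield a barrier of 92.0 kcal/mol in electronic energy above the minimum at the reactant end of the path at B3LYP/def2-SVP//B3LYP-D3(BJ)/def2-SVP in the gas phase.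

What comes of the next level in the series? It assigns the hydrogen transfer a barrier of 95.1 kcal/mol in electronic energy above the minimum at the reactant end of the path at M06-2X/def2-TZVP//B3LYP-D3(BJ)/def2-SVP in the gas phase.

And the remaining level? The step has a barrier of 95.2 kcal/mol in electronic energy above the minimum at the reactant end of the path at ωB97M-V/def2-TZVP//B3LYP-D3(BJ)/def2-SVP in the gas phase.

Where do the products lie against the reactant? The geometry's own level finds a reaction energy of 37.5 kcal/mol in electronic energy between the minima at the two ends of the path at B3LYP-D3(BJ)/def2-SVP in the gas phase. Leaving the dispersion term out yields a reaction energy of 36.0 kcal/mol in electronic energy between the minima at the two ends of the path at B3LYP/def2-SVP//B3LYP-D3(BJ)/def2-SVP in the gas phase. The two remaining levels come to a reaction energy of 39.0 kcal/mol in electronic energy between the minima at the two ends of the path at M06-2X/def2-TZVP//B3LYP-D3(BJ)/def2-SVP in the gas phase and a reaction energy of 38.6 kcal/mol in electronic energy between the minima at the two ends of the path at ωB97M-V/def2-TZVP//B3LYP-D3(BJ)/def2-SVP in the gas phase.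

What does the dispersion term do to the barrier? In the computed energies, at B3LYP-D3(BJ)/def2-SVP, in electronic energy, the D3(BJ) dispersion term moves the barrier, counted from the minimum at the reactant end of the path, by 0.0 kcal/mol, which counts as about the same.

How do the other two barriers stand against that of the geometry's own level? Set against B3LYP-D3(BJ)/def2-SVP, M06-2X/def2-TZVP//B3LYP-D3(BJ)/def2-SVP raises the barrier, counted from the minimum at the reactant end of the path, by 3.2 kcal/mol, both in electronic energy in the gas phase. Set against B3LYP-D3(BJ)/def2-SVP, ωB97M-V/def2-TZVP//B3LYP-D3(BJ)/def2-SVP raises the barrier, counted from the minimum at the reactant end of the path, by 3.2 kcal/mol, both in electronic energy in the gas phase.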